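`CO[C:4](=[CH2:1])[CH2:3][N+:5](C)(C)[O-:6]`

A methoxy group sits on C4 and two methyl groups sit on N5 in the step as drawn: `CO[C:4](=[CH2:1])[CH2:3][N+:5](C)(C)[O-:6]>>CO[C:4]([CH2:1][O:6][N:5](C)C)=[CH2:3]`. As drawn, from left to right, this step is a [2,3]-Meisenheimer rearrangement of an allylic amine oxide. The left side is one molecule with separated formal charges, `[CH2:1]=[C:4]([CH2:3][N+:5](C)(C)[O-:6])OC`: an amine oxide in which N5 carries the plus charge and O6 the minus charge. C3 is the methylene carbon that ties N5 to C4, and C1 is the methylene end of the carbon-carbon double bond at C4. The right side is again one molecule, `[CH2:3]=[C:4]([CH2:1][O:6][N:5](C)C)OC`, and its N5 and O6 carry no formal charge. O6 now stands on C1 through a new bond, C1-O6, and the bond C3-N5 is gone. Along the carbon chain, C1-C4 drops to a single bond and C4-C3 rises to a double bond. The class is one in which one molecule becomes another; everything here is at B3LYP-D3(BJ)/def2-SVP in the gas phase, the geometries and harmonic frequencies too; for both reaction energies the reactant side's energy is taken off the product side's: a difference between the reactant and the product, each at its lowest located minimum; for the free energies every species is an ideal gas at 1 atm and 298.15 K; the entropy term is minus the temperature times the change of entropy, product side less reactant side, a plus sign for entropy lost. This step has an electronic reaction energy of -16.1 kcal/mol; in free energy it stands at -17.8 kcal/mol: a correction of -1.7 kcal/mol. The entropy term, taken alone, is -1.3 kcal/mol: the number of molecules does not change, so translation stays and most of rotation too; beside the entropy term stands -0.4 kcal/mol of zero-point energy and thermal enthalpy. For the 17,607 computed steps of whatever class in which one molecule becomes another, the largest with 26 non-hydrogen atoms, the median correction is +0.1 kcal/mol, four in five from -1.6 kcal/mol to +3.1 kcal/mol; for a step whose class is not counted, that gives the rule by the count of molecules: the electronic reaction energy as it stands, margin 3.0 kcal/mol. The 91 steps counted for this class have their median correction at -1.8 kcal/mol, and four in five of the corrections lie between -2.5 kcal/mol and -1.0 kcal/mol; this step's own correction lies inside that range. With the class known, take 1.8 kcal/mol off a further step's electronic reaction energy to get the one in free energy, with a margin of 0.8 kcal/mol, the greatest distance from the median inside that range; at least four in five of the counted steps lie within it; the margins told here describe the correction's spread, not the reaction energy's accuracy. On this step the rule by the count of molecules adds nothing: -16.1 kcal/mol against -17.8 kcal/mol computed, 1.7 kcal/mol apart, inside the count's margin of 3.0 kcal/mol. By the class's rule the estimate is -16.1 kcal/mol less 1.8 kcal/mol, or -17.9 kcal/mol: a gap of 0.1 kcal/mol to the computed -17.8 kcal/mol, inside that rule's margin of 0.8 kcal/mol; here the class's rule comes nearer.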